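In `C[C:1](=[O:4])[C@H:6](C(F)F)[SiH:7](C)C` the carbonyl carbon C1 carries a methyl group and is double-bonded to O4. Its neighbour C6 bears a hydrogen, a difluoromethyl group and the silicon Si7, and Si7 itself carries a hydrogen and two methyl groups. The step as drawn is `C[C:1](=[O:4])[C@H:6](C(F)F)[SiH:7](C)C>>C/[C:1]([O:4][SiH:7](C)C)=[CH:6]\C(F)F`. The step drawn here, read from left to right, is a 1,3-shift of a silyl group from carbon to oxygen. Reading across the arrow, Si7-O4 forms and Si7-C6 breaks. C1-O4 drops to a single bond, and C6-C1 rises to a double bond. In the drawn product O4 links C1 to Si7, and C6 keeps its hydrogen and its difluoromethyl group.

From these structures the forecaster pictured Si7 bound to C6 and O4 at once in a cyclic arrangement. It reasoned that silicon would tolerate a fifth partner, so Si7-O4 should begin to form ahead of the release of C6. The forecaster concluded that a single concerted event with one transition state should carry the step, with no intermediate along the way. The forecaster judged that the partial loss of the carbonyl pi bond would keep the transition state near the middle of the path. The forecaster reasoned that the difluoromethyl group should stabilise negative charge gathering on C6 and should bring the barrier down.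

For the path itself, what follows is electronic energy at B3LYP-D3(BJ)/def2-SVP in the gas phase wherever nothing else is named, with each barrier counted from the minimum at the reactant end of the path. The bond orders are of Wiberg's kind, in the IAO basis. Si7 is the atom to watch, with its two partners O4 and C6: 50% into the stretch of the path in which the bonds change, the electronic energy at B3LYP-D3(BJ)/def2-SVP in the gas phase stands at 29.1 kcal/mol above the minimum at the reactant end of the path; Si7-O4 is 2.01 Å long (bond order 0.38), Si7-C6 is 2.23 Å long (0.45). Where does the transition state lie? The transition state comes at 56% of the stretch of the path in which the bonds change. The blind forecast that the transition state would be central holds: the two forming and breaking bonds have made 55% of their change in bond order at the transition state, on average: by that measure (under 40% early, over 60% late) it is central; where it lies on the way, in per cent of the stretch, is another measure. How high is the crest of the path? The calculation gives a barrier in electronic energy above the minimum at the reactant end of the path at ωB97M-V/def2-TZVP//B3LYP-D3(BJ)/def2-SVP in the gas phase that comes to 26.7 kcal/mol. The path's own profile has a barrier in electronic energy above the minimum at the reactant end of the path at B3LYP-D3(BJ)/def2-SVP in the gas phase that comes to 29.5 kcal/mol. The blind forecast of 27.0 kcal/mol for the barrier in electronic energy above the minimum at the reactant end of the path at B3LYP-D3(BJ)/def2-SVP in the gas phase came out 2.5 kcal/mol too low. As for the sequence at Si7, the blind forecast that Si7-O4 would change before Si7-C6 along the path stays open: the calculation does not settle it. The forecast that the path would run in one stage holds: along the path the bonds change in one stage.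

Past the crest, attention returns to O4 and C6, the two partners of Si7: 75% into the stretch of the path in which the bonds change, the electronic energy at B3LYP-D3(BJ)/def2-SVP in the gas phase stands at 24.2 kcal/mol above the minimum at the reactant end of the path; Si7-O4 is 1.85 Å long (bond order 0.61), Si7-C6 is 2.47 Å long (0.14). At 75% of that stretch the path is not yet at its end: the energy there lies 31.2 kcal/mol above the minimum at the product end of the path. The step has a -7.0 kcal/mol reaction energy in electronic energy between the minima at the two ends of the path at B3LYP-D3(BJ)/def2-SVP in the gas phase.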